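The bonds to be made in `Brc1ccc([C:1]([CH:3]=[C:5]=[O:4])=[O:9])cc1.[CH:10]#[CH:6]>>Brc1ccc(-[c:1]2[cH:3][c:5](=[O:4])[cH:6][cH:10][o:9]2)cc1` are O9-C10 and C5-C6. As drawn, from left to right, this step is a [4+2] cycloaddition of an alpha-oxoketene with an alkyne to a 4H-pyran-4-one. No bond is broken outright: every other change is one of bond order between atoms that stay joined. One molecule is the ketene, whose chain of carbons runs from C1 through C3 to C5. C1 bears the para-bromophenyl group and is doubly bonded to O9. C3 carries one hydrogen and is joined to C1 by a single bond and to C5 by a double bond. C5 has no hydrogen and is doubly bonded to O4, so C3, C5 and O4 form the cumulated ketene unit. The chain O9, C1, C3, C5 holds four atoms, and its two ends, O9 and C5, are the atoms that take up the partner. The other molecule is acetylene, the plain alkyne: C10 and C6 are joined by a triple bond, each bears one hydrogen, and no substituent tells one end from the other as drawn. O9-C10 closes one end of the new link and C5-C6 closes the other, so the two alkyne carbons span the chain. Within the chain, C1-C3 rises to a double bond, O9-C1 drops to a single bond and C3-C5 drops to a single bond. C10-C6 drops from a triple to a double bond. New in the product is a ring of six atoms, with O9 standing between C1 and C10 as the ring oxygen. C5 carries O4 as the ring's carbonyl oxygen, C1 keeps the para-bromophenyl group, and the hydrogen on each of C3, C6 and C10 remains. Counted from the separated molecules; in this class two molecules meet at the saddle point; all at B3LYP-D3(BJ)/def2-SVP in the gas phase, the geometries and harmonic frequencies too. Vibrations keep half a quantum each even at absolute zero: the zero-point energy; its change on the way to the saddle point goes into the barrier. 14.6 kcal/mol in electronic energy, 15.8 kcal/mol with zero-point energy: a correction of +1.2 kcal/mol. 239 reactions counted for the class: a median correction of +1.0 kcal/mol, four in five between +0.7 kcal/mol and +1.3 kcal/mol. Among these reactions a correction of +1.0 kcal/mol brought the electronic barrier to the one with zero-point energy, within a margin of 0.3 kcal/mol, in at least four cases in five. Here: 15.6 kcal/mol by the sum, 15.8 kcal/mol by the calculation: 0.2 kcal/mol apart, inside the margin. On the same geometries the more reliable ωB97M-V/def2-TZVP gives this step an electronic barrier of 22.6 kcal/mol.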